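What sits at the reacting atoms of `C[C:2](C)([C:3]#[CH:6])[O:8][S@:7](=O)C1CC1`? C2 carries two methyl groups, the alkyne carbon C3 and the oxygen O8, while C6 is the terminal alkyne carbon with its one hydrogen. S7 carries O8, a doubly bonded oxygen and a cyclopropyl group. Now you look at the other side, `C[C:2](C)=[C:3]=[CH:6][S@@:7](=O)(C1CC1)=[O:8]`. As drawn, from left to right, this step is a [2,3] rearrangement of a propargyl sulfinate to an allenyl sulfone. On the left you have a sulfinate, in which O8 links the sulfur to the carbon next to the triple bond. On the right you have a sulfone: S7 bears two doubly bonded oxygens, the cyclopropyl group and C6. Which bond is new on the product side? C6-S7 forms, joining the sulfur to the terminal carbon of the former alkyne. Which bond is gone? C2-O8 breaks, and S7 is the one partner of O8 on the right. What happens to the bonds between these atoms? O8-S7 rises to a double bond, and C3-C2 rises to a double bond. C6-C3 is drawn triple on the left and double on the right. What does the carbon chain look like now? You read an allene, with C3 at its centre, C2 at one end with the two methyl groups, and C6 at the other with its hydrogen and the sulfur.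

The geometries come from B3LYP-D3(BJ)/def2-SVP and stay the same at both levels; the energies are electronic, in the gas phase; reaction energies are differences between the reactant and the product, each at its lowest located minimum. This step's reaction energy reads -1.5 kcal/mol at B3LYP/def2-SVP and -1.2 kcal/mol at B3LYP-D3(BJ)/def2-SVP: the reaction energy shifts by +0.3 kcal/mol. Among the 78 steps counted for this class, the same change of level shifts the reaction energy by -2.6 kcal/mol in the median, by -4.3 kcal/mol to -0.1 kcal/mol in eight of ten; among those counted, this step lies over that span. As to a further step of the class, the estimate of the reaction energy at B3LYP-D3(BJ)/def2-SVP is the value at B3LYP/def2-SVP less 2.6 kcal/mol, allowing 2.5 kcal/mol, as far as that span reaches from the median; the margin tells how well the one level can stand in for the other in this class, not how accurate either is. Worked on this step, -1.5 kcal/mol less 2.6 kcal/mol makes -4.1 kcal/mol; the value computed at B3LYP-D3(BJ)/def2-SVP is -1.2 kcal/mol, 2.9 kcal/mol away, outside the margin. The def2-SVP basis is too small for the bonds of oxidised sulfur. On the same geometries the more reliable ωB97M-V/def2-TZVP gives this step a reaction energy of -13.5 kcal/mol.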